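How far along its path does the saddle point of the step `C1CCC(/[CH:4]=[CH:9]\[CH2:7][SiH3:3])C1>>C1CCC([C@H:4]([SiH3:3])[CH:9]=[CH2:7])C1` lie, how does that go with the reaction energy inside its class and from class to class, and does this step go with its class?

The bond to be made is Si3-C4, and the bond to be broken is Si3-C7. The step drawn here, read from left to right, is a 1,3-silyl shift of an allylsilane.

Take the reactant from the silicon end. Si3 carries three hydrogens and one carbon, C7, a methylene carbon. C7 is joined to C9, and C9 is joined by a double bond to C4. C9 carries one hydrogen. C4 carries one hydrogen and a cyclopentyl group, a saturated ring of five carbons attached through one of them. The double bond is drawn cis, with C7 and the cyclopentyl group on the same side of it. The three carbons C7, C9 and C4 make up the allyl unit, and the silyl group stands on the end of that unit that bears no ring.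

In the product, Si3 stands on C4. This carbon now has four different groups: a hydrogen, the silyl group, the cyclopentyl group and C9. It is drawn as a stereocentre with one defined configuration, and the reactant has no such centre. C9 is joined by a double bond to C7, which is now a terminal methylene, so the product carries a vinyl group on C4.

The account of the bonds is short. Si3-C4 forms and Si3-C7 breaks. C7-C9 rises to a double bond, and C9-C4 drops to a single bond. Four bonds therefore change, and only two of them involve silicon. Si3 passes from one end of the allyl unit to the other, and C9, the middle carbon, stays bonded to both ends. Every hydrogen stays on the atom that carries it in the reactant, and the cyclopentyl ring has no bond that changes. Apart from that ring on C4, the reacting atoms carry only hydrogens beyond their bonds to one another. Both molecules are neutral, and they are isomers.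

A bond's progress is the share made of its change in Wiberg bond order from end to end of the path; the energies, electronic, in the gas phase, at B3LYP-D3(BJ)/def2-SVP, count from the minimum at the reactant end of the path. The barrier comes to 51.6 kcal/mol, the reaction energy to +3.7 kcal/mol. At the saddle point Si3-C4 measures 2.35 Å (bond order 0.25) and Si3-C7 measures 2.35 Å (bond order 0.26). There the two forming and breaking bonds have come 50% of their way on the mean; in its class, 45 steps computed alike, the median is 52% and eight of ten lie between 50% and 54%: this step lies at the lower edge of that span, within a point of its end. Cut in two at their median reaction energy, +4.2 kcal/mol, these steps part so: the less uphill half has its saddle points at a median of 51%, the other half at 53%: in this class the bonds have come less far at the saddle points of the less uphill steps; this step is of the less uphill half. Its class beside two others computed alike, in the order of their median reaction energies; each gives that median and the median of how far the bonds have come at the saddle points: 88 steps of the kind an allylboration of an aldehyde: -35.9 kcal/mol, 38%; 118 steps of the kind a six-electron ring closure of a dienylketene to a cyclohexa-2,4-dienone: -28.6 kcal/mol, 27%; this step's own class, 45 steps: +4.2 kcal/mol, 52%. In 0 of every 100 steps of this step's class the bond that stands in Si3-C4's place is further along at the saddle point than the one in Si3-C7's, in 100 the other way round; in 0 the two are level or no call can be made; in this step Si3-C7 is the further along. Within 2 points of the median of this step's class: there lie eight of ten or more of its steps, and so much a next step of the class has to allow for; less far the less uphill that next step is.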